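Which bonds have to be made and broken in this step: `C[C:9]1=[C:8](c2cccnc2)[CH2:6][CH:11]=[CH:10][CH2:4]1>>C[c:9]1[c:8](-c2cccnc2)[cH:6][cH:11][cH:10][cH:4]1.[H][H]`?

The step drawn here, read from left to right, is a loss of dihydrogen from a cyclohexa-1,4-diene to an arene.

One bond has to form, H6-H4, and two have to break, H6-C6 and C4-H4. Start with the reactant, a six-membered carbon ring whose atoms run C9, C8, C6, C11, C10, C4 and back to C9. Its two double bonds are C8-C9 and C10-C11. The two methylene carbons, C6 and C4, stand opposite each other in the ring, and each carries two hydrogens: H6 is one of the pair on C6, H4 one of the pair on C4. C6 is bonded to C8 and C11, and C4 is bonded to C9 and C10. On the C8-C9 double bond, C9 bears a methyl group and C8 a pyridine ring, joined through a carbon meta to that ring's nitrogen. C10 and C11 bear one hydrogen each.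

H6 and H4 end up bonded to each other as dihydrogen, and C6 and C4 each bear one hydrogen. What is new in the other product, `C[c:9]1[cH:4][cH:10][cH:11][cH:6][c:8]1-c1cccnc1`, is the arene ring: C6-C8, C6-C11, C9-C4 and C4-C10, single in the reactant, gain double-bond character, and C8-C9 and C10-C11, double in the reactant, are now bonds of that ring.

The two barriers are taken from the reactant at its lowest located minimum; one level serves throughout, B3LYP-D3(BJ)/def2-SVP, for geometries and harmonic frequencies too; free energies are for an ideal gas at 1 atm, 298.15 K; in this class one molecule passes through the saddle point.

To reach a free energy of activation the electronic barrier is corrected for zero-point energy, for thermal enthalpy and, through minus the temperature times its change, for entropy.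

This step's barrier: 45.2 kcal/mol in electronic energy, 41.7 kcal/mol in free energy; the correction is -3.5 kcal/mol.

In the 107 steps counted for this class the median correction is -4.0 kcal/mol, four in five from -4.4 kcal/mol to -3.6 kcal/mol; this step's correction lies over that range.

On a further step of the class take 4.0 kcal/mol off the electronic barrier and keep a margin of 0.4 kcal/mol: that held in at least four of five counted steps.

Tried on this step: 45.2 kcal/mol with 4.0 kcal/mol taken off comes to 41.2 kcal/mol; the calculation gives 41.7 kcal/mol: 0.5 kcal/mol off, outside the margin.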